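Two bonds have to be made in `Fc1ccccc1[C:9]#[N+:8][S-:2].CO[C:1]#[C:5]C>>CO[c:1]1[c:9](-c2ccccc2F)[n:8][s:2][c:5]1C`: C9-C1 and S2-C5, and none is drawn as breaking. The step drawn here, read from left to right, is a 1,3-dipolar cycloaddition of a nitrile sulfide to an alkyne.

The nitrile sulfide is `Fc1ccccc1[C:9]#[N+:8][S-:2]`, a chain of three atoms, C9, N8 and S2. C9 is triply bonded to N8, which carries the formal positive charge, and S2 stands at the end of the chain with the formal negative charge. Outside the chain, C9 bears a phenyl ring with a fluorine atom on a carbon ortho to the point of attachment. The alkyne is `C[C:5]#[C:1]OC`, with its triple bond between C1 and C5, and its two ends are substituted differently: C1 bears a methoxy group, joined through oxygen, and C5 bears a methyl group. The drawing pairs the ends of the two molecules in one specific sense: the aryl-bearing C9 meets the methoxy-bearing C1, and the terminal sulfur S2 meets the methyl-bearing C5. The product is `CO[c:1]1[c:9](-c2ccccc2F)[n:8][s:2][c:5]1C`, an isothiazole, whose five-membered ring runs through C1, C9, N8, S2 and C5 and carries no formal charge. C9-N8 and C1-C5, each triple in its reactant, stand in this product as ring bonds.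

A barrier is counted from the separated molecules; nothing was optimised in a solvent model: the gas-phase geometries are kept, and the energy in such a model is computed on them as they are; one level serves throughout, B3LYP-D3(BJ)/def2-SVP, and the energies are electronic. From the gas phase to a conductor-like polarizable continuum model of toluene this step's barrier goes from 9.6 kcal/mol to 11.1 kcal/mol: the change of medium shifts the barrier by +1.5 kcal/mol. Across the 413 steps counted in this class, a median shift of +1.3 kcal/mol is found, and a span of +1.0 kcal/mol to +2.0 kcal/mol for eight of ten; this step belongs to those counted and lies within that span. Where a further step of this class comes in, add 1.3 kcal/mol to its barrier in the gas phase to estimate the one in the conductor-like model of toluene, the margin being 0.7 kcal/mol, the span's greatest distance from the median; that margin is on the change of medium alone; the margin of this class is larger than half of its median shift (0.7 kcal/mol against 1.3 kcal/mol): in eight of ten counted steps the barrier shifts the same way, by +1.0 kcal/mol at one end and +2.0 kcal/mol at the other. Carried out on this step, the rule gives 9.6 kcal/mol plus 1.3 kcal/mol, that is 10.9 kcal/mol, beside 11.1 kcal/mol computed in the conductor-like model of toluene, a distance of 0.2 kcal/mol, inside the margin; with nothing added the gap would be 1.5 kcal/mol.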